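Notes to self on this one: the bonds to make and break, by atom label, read off `[N-:6]=[N+:7]=[O:8].C1CC([CH:5]=[CH2:4])C1>>C1CC([C@@H:5]2[N:6]=[N:7][O:8][CH2:4]2)C1`. The step drawn here, read from left to right, is a 1,3-dipolar cycloaddition of nitrous oxide to an alkene. Nitrous oxide is the three-atom partner: an unbranched chain of N6, N7 and O8, drawn with double bonds N6-N7 and O8-N7, a formal minus on N6 and a formal plus on N7. In the alkene, C4 is the terminal methylene carbon, and C5 carries one hydrogen and the cyclobutyl group. Two bonds form: O8-C4 and N6-C5. O8-N7 drops to a single bond, and C4-C5 drops to a single bond. The product is neutral, with no formal charges, and has a five-membered ring running C5, N6, N7, O8, C4. C5 is now a stereocentre, drawn with one configuration, bearing hydrogen, the cyclobutyl group, N6 and C4. One level serves throughout, B3LYP-D3(BJ)/def2-SVP, and the energies are electronic; each barrier stands above the separated molecules; nothing was optimised in a solvent model: the gas-phase geometries are kept, and the energy in such a model is computed on them as they are. In a conductor-like polarizable continuum model of acetonitrile this step's barrier is 23.4 kcal/mol; in the SMD (solvation model based on density) continuum model of acetonitrile it is 21.8 kcal/mol, and the shift is -1.6 kcal/mol. Across the 284 steps counted in this class, the shifts centre on a median of -1.5 kcal/mol, with eight of ten inside -1.9 kcal/mol to -1.2 kcal/mol; this step, itself counted, lies within that span. For a further step that belongs to this class, take 1.5 kcal/mol off its barrier in the conductor-like model of acetonitrile to estimate the one in the SMD model of acetonitrile; that estimate has a margin of 0.4 kcal/mol (so far does the span reach from its median); the margin speaks of the shift alone and leaves open whether either model is right. Taking this step as the case, 23.4 kcal/mol less 1.5 kcal/mol is 21.9 kcal/mol, beside 21.8 kcal/mol computed in the SMD model of acetonitrile, a distance of 0.1 kcal/mol, inside the margin; without the 1.5 kcal/mol of the rule the gap is 1.6 kcal/mol.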